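`C[C:8]1(C)[C:9](=O)[O:7][C@@H:6]1c1ccccc1Cl>>C[C:8](C)=[CH:6]c1ccccc1Cl.O=[C:9]=[O:7]`

`C[C:8]1(C)[C:9](=O)[O:7][C@@H:6]1c1ccoc1>>C[C:8](C)=[CH:6]c1ccoc1.O=[C:9]=[O:7]`

Read from left to right, both reactions drawn here are of one class: each is a loss of carbon dioxide from a beta-lactone ([2+2] cycloreversion to an alkene).

Same in both: a four-membered ring made of C6, O7, C9 and C8. C9 is the lactone carbonyl carbon, O7 the ring oxygen, C8 a ring carbon carrying two methyl groups, and C6 a ring carbon carrying one hydrogen and the group that varies. In the 2-chlorophenyl member and the 3-furyl member alike, the two ring bonds C8-C9 and C6-O7 break, and no new bond forms between separate atoms. The remaining ring bonds are C8-C6, which rises to a double bond, and O7-C9, which rises to a double bond. The ring thus opens into two molecules. One is carbon dioxide, made of C9, O7 and the carbonyl oxygen. The other is an alkene with two methyl groups on C8, and a hydrogen and the varied group on C6.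

The one change is the group on C6, so it sits directly on an atom that loses a bond. In the 2-chlorophenyl member it is a benzene ring with chlorine on the ring carbon next to the attachment carbon. In the 3-furyl member it is a five-membered furan ring, with one ring carbon between the attachment carbon and the ring oxygen.

Every barrier below is an electronic energy at B3LYP-D3(BJ)/def2-SVP; at 1.0 kcal/mol or less a gap counts as too close to call; both members' barriers are counted from the reactant at its lowest located minimum; no structure is optimised anew in the solvent model: the geometries are the gas-phase ones.

The 2-chlorophenyl member's barrier stands at 40.3 kcal/mol and the 3-furyl member's at 32.6 kcal/mol in the gas phase, a gap of 7.7 kcal/mol with the 3-furyl member as the lower.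

In a conductor-like polarizable continuum model of toluene the barrier is 38.0 kcal/mol for the 2-chlorophenyl member and 29.4 kcal/mol for the 3-furyl member; between the two lies a gap of 8.6 kcal/mol, the 3-furyl member being the lower.

From the gas phase to the conductor-like model of toluene the 2-chlorophenyl member's barrier moves by -2.3 kcal/mol and the 3-furyl member's by -3.2 kcal/mol; taken as the 3-furyl member's barrier less the 2-chlorophenyl member's, the gap is -7.7 kcal/mol in the gas phase and -8.6 kcal/mol in the conductor-like model of toluene, a move of 0.9 kcal/mol.

Taking the counted pairs of the class together, 196 pairs of 106 reactions, 2.2 kcal/mol is the median size of a barrier's move and 0.8 kcal/mol that of a gap's; eight of ten gaps move by 1.6 kcal/mol or less; 151 of the pairs have a gap that is called in the gas phase: in the conductor-like model of toluene the order is kept in 145 of these, turned round in none and too close to call in 6; the count holds this pair too.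

When a further pair of the class is taken up, the estimate of the gap in the conductor-like model of toluene is the gap in the gas phase, to within 1.6 kcal/mol in eight cases of ten; the barriers themselves move at least twice as far: 2.2 kcal/mol in the median against 0.8 kcal/mol; these numbers leave aside how near the continuum model comes to the truth.

The gap of this pair moves by 0.9 kcal/mol, which lies within the 1.6 kcal/mol of eight in ten; the 3-furyl member has the lower barrier in the gas phase and in the conductor-like model of toluene alike: the order holds.

How often such an estimate holds was counted on some computed cases of the class; for further cases it may hold less often.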